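How high is the barrier in this molecule? Before any energy, look at the drawing.

`C1CNC[C@@H]1C[C@H:6](N)[CH2:4][C:5](=[O:7])[N:3]([CH3:2])[C@H:1]1CNC(=NC1=O)NC(N)=O`

The neural network potential OrbMol v2 gave energies and coordinates.

Start at the urea group, which sits on a pyrimidinone ring. Ring carbon C1 carries N3, and N3 also carries the methyl carbon C2 and the carbonyl carbon C5. C5 holds O7 and the methylene carbon C4. C4 leads to C6, which bears an amino group and a chain ending in a pyrrolidine ring.

What moves here? The motion is a turn about the carbon-nitrogen bond in a tertiary amide.

The axis is C5-N3. On its nitrogen end sit C1 and C2, and on its carbon end sit O7 and C4.

The drawing leaves some matters open. Which nitrogen substituent faces O7 at each end? Does N3 keep its shape on the way over? Does the chain on C5 stay still?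

Take the first question. The side of O7 is held by C1 in the first minimum and by C2 in the second minimum. Now follow the turn through the torsions, once from each nitrogen substituent. The dihedral angle O7-C5-N3-C2 is about 175° in the first minimum, 65° at the saddle point and about 10° in the second minimum. The torsion angle O7-C5-N3-C1 runs from about -5° in the first minimum to -66° in the transition state and to about -175° in the second minimum. At the transition state both groups on N3 lean toward O7, one on each face of the carbonyl plane. Only one of the two paths over the top was calculated.

And N3 itself? The sum of the three bond angles at N3 reads about 340° at the saddle point, against 360° in the first minimum and 360° in the second minimum. What happens along the axis? C5-N3 moves from 1.36 Å through 1.44 Å in the transition structure to 1.37 Å. Now look at the bonds around it. C5-O7 goes from 1.22 Å through 1.21 Å at the saddle point to 1.22 Å. C5-C4 goes from 1.52 Å through 1.50 Å at the saddle to 1.51 Å.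

And the chain? The torsion N3-C5-C4-C6 is about -170° in the first minimum, -178° at the saddle point and about -110° in the second minimum. A turn about C5-C4 comes with the motion.

Now for the energies, and first their origin. OrbMol v2 imitates ωB97M-V with def2-TZVPD. Next, fix your scale. The scale is gas-phase electronic energy, from the first minimum. The climb to the transition state costs you a 17.6 kcal/mol barrier. The path started from a single initial conformer. Then you read 13.2 kcal/mol for the reverse step. Counted from the start, the final form is 4.4 kcal/mol higher.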